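Exam question: for the step `C[C:3](=O)[O:5][N-:1][C:7](=[O:2])[C:4]1(c2cccc(F)c2)CC1>>C[C:3](=O)[O-:5].Fc1cccc([C:4]2([N:1]=[C:7]=[O:2])CC2)c1`, what is "the barrier", and which numbers can carry that name for one and the same saddle point?

C4-N1 forms, C4-C7 breaks and N1-O5 breaks, and C7-N1 rises to a double bond. In the reactant, N1 bears the formal negative charge and is bonded to C7 and to O5. C7 is the carbonyl carbon that holds O2, and O5 is tied to the acetyl carbon C3. C4 is a member of the three-membered ring, holds the fluorophenyl ring and is bonded to C7. In the drawn product, C4 has N1 as its partner in place of C7, while N1 stays on C7, which keeps O2. O5 departs with C3. The three-membered ring and the fluorophenyl ring stay on C4 on both sides of the arrow.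

The step drawn here, read from left to right, is a Lossen rearrangement of an O-acyl hydroxamate anion to an isocyanate and a carboxylate ion.

Three things are open. How high does the saddle point stand above the reactant? How does that height read when zero-point energy, enthalpy and free energy take the place of the bare electronic energy? And where does the path end in energy?

An energy now needs a convention. The setting, unless another is named: electronic energy, ωB97M-V/def2-TZVP//B3LYP-D3(BJ)/ma-def2-SVP (with p functions on hydrogen), a conductor-like polarizable continuum model of water, with a barrier measured from the reactant at its lowest located minimum; the geometries were optimised in that medium too.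

The bare electronic energy comes first. The calculation gives the step a 31.4 kcal/mol barrier above the reactant at its lowest located minimum, in electronic energy at ωB97M-V/def2-TZVP//B3LYP-D3(BJ)/ma-def2-SVP (with p functions on hydrogen) in a conductor-like polarizable continuum model of water.

Next in line are the kinds of energy built on the vibrations of the two structures. With zero-point energy included, the computed step carries a 28.5 kcal/mol barrier above the reactant at its lowest located minimum, in electronic energy with zero-point energy at ωB97M-V/def2-TZVP//B3LYP-D3(BJ)/ma-def2-SVP (with p functions on hydrogen) in a conductor-like polarizable continuum model of water. As an enthalpy, the saddle point has a 29.2 kcal/mol barrier above the reactant at its lowest located minimum, in enthalpy at ωB97M-V/def2-TZVP//B3LYP-D3(BJ)/ma-def2-SVP (with p functions on hydrogen) in a conductor-like polarizable continuum model of water.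

Free energy is the next kind, and it comes in more than one form. With every mode treated as harmonic, the step has a 27.1 kcal/mol barrier above the reactant at its lowest located minimum, in free energy (harmonic, 1 atm) at ωB97M-V/def2-TZVP//B3LYP-D3(BJ)/ma-def2-SVP (with p functions on hydrogen) in a conductor-like polarizable continuum model of water. With its low modes handled after Grimme, the same saddle point has a 27.6 kcal/mol barrier above the reactant at its lowest located minimum, in free energy (low modes after Grimme, 1 atm) at ωB97M-V/def2-TZVP//B3LYP-D3(BJ)/ma-def2-SVP (with p functions on hydrogen) in a conductor-like polarizable continuum model of water.

One choice remains open. The standard state of a free energy for a dissolved species is the reference concentration at which that free energy is quoted, either the one that goes with a gas at a stated pressure or a fixed molarity.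

On the molar standard state, the harmonic treatment gives a 27.1 kcal/mol barrier above the reactant at its lowest located minimum, in free energy (harmonic, 1 M) at ωB97M-V/def2-TZVP//B3LYP-D3(BJ)/ma-def2-SVP (with p functions on hydrogen) in a conductor-like polarizable continuum model of water. The low-mode treatment on that state gives a 27.6 kcal/mol barrier above the reactant at its lowest located minimum, in free energy (low modes after Grimme, 1 M) at ωB97M-V/def2-TZVP//B3LYP-D3(BJ)/ma-def2-SVP (with p functions on hydrogen) in a conductor-like polarizable continuum model of water.

That leaves the end of the path.

The step has a reaction energy of -34.1 kcal/mol between the minima at the two ends of the path, in electronic energy at B3LYP-D3(BJ)/ma-def2-SVP (with p functions on hydrogen) in a conductor-like polarizable continuum model of water.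

The step has a reaction energy of -28.6 kcal/mol between the minima at the two ends of the path, in electronic energy at ωB97M-V/def2-TZVP//B3LYP-D3(BJ)/ma-def2-SVP (with p functions on hydrogen) in a conductor-like polarizable continuum model of water.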